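Bonds to track, made and broken, in `Cc1ccc([C:6](=[O:5])[SiH3:7])cc1>>Cc1ccc([C:6][O:5][SiH3:7])cc1`: Si7-O5 forms, Si7-C6 breaks. As drawn, from left to right, this step is a 1,2-shift of silicon from carbon to oxygen in an acylsilane.

Note to self on the left-hand side: this is a neutral molecule with one benzene ring, and that ring carries a methyl group para to the acyl carbon. C6 is that acyl carbon. It has three neighbours: a ring carbon, O5 through a double bond, and Si7 through a single bond. O5 has C6 as its one neighbour. Si7 carries three hydrogens, and C6 is its one neighbour among the heavy atoms. Neither C6 nor O5 carries a hydrogen.

Now the changes, bond by bond. Si7 keeps its three hydrogens and changes partner. Si7-C6 breaks, and Si7-O5 forms between two atoms that are each bonded to C6 on the left. C6-O5 drops to a single bond, and C6 and O5 stay joined on both sides of the arrow. The bond from C6 to the ring stays as drawn, and the ring and its methyl group have no bond on the list of changes. One molecule stands on each side, with the same atoms and no formal charges, and no second partner comes in.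

What is new on the right, in `Cc1ccc([C:6][O:5][SiH3:7])cc1`, is the oxygen bridge: O5 now bears C6 and Si7 through single bonds, and C6 is a two-coordinate carbon bearing just the ring and O5.

The geometries come from B3LYP-D3(BJ)/def2-SVP; the barriers, electronic energies in the gas phase, count from the reactant at its lowest located minimum. From B3LYP-D3(BJ)/def2-SVP to ωB97M-V/def2-TZVP this step's barrier goes from 34.6 kcal/mol to 27.9 kcal/mol: by -6.7 kcal/mol. Its class, 43 steps computed alike, has a median of -7.1 kcal/mol for that change, with eight of ten from -7.8 kcal/mol to -6.7 kcal/mol: this step lies at the upper edge of that span. Add the class's median to a barrier at B3LYP-D3(BJ)/def2-SVP: in eight of ten or more of these steps the sum lay within 0.7 kcal/mol of the barrier at ωB97M-V/def2-TZVP; on a next step of the class allow for as much. For this step the sum is 27.5 kcal/mol and the barrier at ωB97M-V/def2-TZVP 27.9 kcal/mol: 0.4 kcal/mol apart, within the allowance; taken as it is, the barrier at B3LYP-D3(BJ)/def2-SVP misses that at ωB97M-V/def2-TZVP by 6.7 kcal/mol; this step is one of the 43 steps counted.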